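I start with what the forecaster had. It could see the structures, the bonds that change, the level and the medium. It could see no number of the calculation. I stand in the same spot for a moment and read the drawing.

The step on the page runs `c1cncc(/[C:6](=[CH:1]\COC[CH:5]=[CH2:8])[CH:9]=[CH2:7])c1>>c1cncc([C:6]2=[CH:9][CH2:7][CH2:8][C@@H:5]3COC[C@H:1]32)c1`.

The step drawn here, read from left to right, is an intramolecular Diels-Alder reaction.

I fix the atoms now. C6 bears the pyridine ring. C6 is double-bonded to C1, C9 is double-bonded to C7, and the single bond C6-C9 joins those two pairs. That chain of four carbons is the diene. C5 and C8 make up the terminal alkene. C1 carries a methylene, an oxygen and a second methylene, and that tether of three atoms ends at C5. Two bonds form: C1-C5 and C7-C8. C6-C9 rises to a double bond. C1-C6 drops to a single bond. C9-C7 drops to a single bond. C5-C8 drops to a single bond. The product holds a six-membered ring fused to a five-membered ring with the oxygen in it. That much is certain from the drawing.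

Now the forecaster's reasoning, in short. The forecaster reasoned that the alkene was unactivated and that the diene carried only an aryl group. It argued that no strong donor-acceptor pairing would lower the barrier. It expected some conjugative help from the pyridyl group on C6. The short tether should hold the reacting ends near one another, but closing the small ring should also cost something. The forecaster concluded that the barrier should sit a little above that of the simplest plain hydrocarbon cases. The forecaster expected the two forming bonds to be unequal. It reasoned that the tether would pull C1 and C5 close, and it concluded that C1-C5 should be the shorter bond. The forecaster thought that C7-C8, between two terminal carbons at the far end, would stay the longer one. The forecaster pictured bonds partly formed and a diene still largely planar, and it concluded that the transition state should be central.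

I open the calculation now, and I take the energies to begin with. Energies are given in electronic energy at ωB97M-V/def2-TZVP//B3LYP-D3(BJ)/def2-SVP in the gas phase and a barrier is counted from the reactant at its lowest located minimum, unless something else is named.

I check the medium before the height. At B3LYP-D3(BJ)/def2-SVP, in electronic energy, the SMD (solvation model based on density) continuum model of toluene in place of the gas phase moves the barrier, counted from the reactant at its lowest located minimum, by 0.8 kcal/mol: the two values count as about the same. At B3LYP-D3(BJ)/def2-SVP, in electronic energy, the SMD (solvation model based on density) continuum model of acetonitrile in place of the gas phase lowers the barrier, counted from the reactant at its lowest located minimum, by 1.2 kcal/mol.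

Now the height itself. Level after level on the same structures (the saddle point and the minima on both sides, from B3LYP-D3(BJ)/def2-SVP), the barrier in electronic energy above the reactant at its lowest located minimum in the gas phase reads 21.2 kcal/mol at B3LYP-D3(BJ)/def2-SVP, 23.0 kcal/mol at B3LYP-D3(BJ)/def2-TZVP, 24.8 kcal/mol at M06-2X/def2-TZVP, 18.4 kcal/mol at PBE0-D3(BJ)/def2-SVP and 25.7 kcal/mol at ωB97M-V/def2-TZVP. The blind forecast of 26.0 kcal/mol for the barrier in electronic energy above the reactant at its lowest located minimum at ωB97M-V/def2-TZVP//B3LYP-D3(BJ)/def2-SVP in the gas phase proved 0.3 kcal/mol too high, which counts as a hit.

And the step as a whole? It carries a -38.4 kcal/mol reaction energy between the reactant and the product, each at its lowest located minimum, in electronic energy at ωB97M-V/def2-TZVP//B3LYP-D3(BJ)/def2-SVP in the gas phase.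

I move on to the geometry. The ring fusion at the saddle point is trans.

I take the bond that closes the small ring. The optimised path has C1-C5 measuring 1.53 Å at the product end of the path and C1-C5 measuring 2.19 Å at the transition state. The forecast of 2.20 Å for C1-C5 proved 0.01 Å too long, which counts as a hit.

Next comes the bond at the other end of the diene. Here the computed path has C7-C8 measuring 1.54 Å at the product end of the path and C7-C8 measuring 2.32 Å at the transition state. The forecast of 2.32 Å for C7-C8 proved exactly right, which counts as a hit. Side by side, C7-C8 at the transition state, 2.32 Å, is longer than C1-C5, 2.19 Å.

Lengths alone leave me short of a full view, so I turn to bond orders. Bond orders are Wiberg bond orders in the IAO basis and charges are IAO charges, at B3LYP-D3(BJ)/def2-SVP. The two new bonds show C1-C5 with a bond order of 0.34 at the transition state and C7-C8 with a bond order of 0.34. The bond order of C1-C5 at the transition state, 0.34, and that of C7-C8, 0.34, are about the same. Their balance comes out as a synchronicity of 0.98 at the transition state.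

Then the old skeleton. The diene's central stretch shows C6-C9 with a bond order of 1.31 at the transition state and C1-C6 with a bond order of 1.43. The remaining pair shows C9-C7 with a bond order of 1.56 and C5-C8 with a bond order of 1.53.

I look at one reacting atom for charge. The path places a charge of -0.15 e on C1 at the reactant end of the path and a charge of -0.12 e on C1 at the transition state.

Last question: how far has the saddle point come? C1-C5 stands at 35% of its change in bond order, and C7-C8 stands at 34% of its change in bond order. The two forming bonds have made 34% of their change in bond order on average. Along the path the bonds change in one stage. The blind forecast that the transition state would be central does not hold: the saddle point is early.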